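Bonds to make and break in `N#Cc1ccc(C[N+:3]([B-:4](F)(F)[CH2:2][CH:6]=[CH2:9])=[CH2:1])cc1>>N#Cc1ccc(C[N:3]([B:4](F)F)[CH2:1][CH2:9][CH:6]=[CH2:2])cc1`: C9-C1 forms and C2-B4 breaks. Reading the left side, B4 carries two fluorines, N3 and the allyl chain through C2; C2 is joined to C6, and C6 is double-bonded to C9. N3 is double-bonded to C1 and also bears the benzyl group with its cyano group. Formal charges there: plus on N3, minus on B4. On the right both charges are gone, and the chain runs from N3 through C1, C9 and C6 to C2. C9-C6 drops to a single bond, C6-C2 rises to a double bond, and N3-C1 drops to a single bond. The change runs through C1, N3, B4, C2, C6 and C9; the saddle point has them as a ring of six atoms in a chair. As drawn, from left to right, this step is a transfer of the allyl group from boron to the imine carbon within the adduct of an allylborane with an imine, over a ring of six, giving an aminoborane.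

The saddle point and the minima on both sides were optimised at B3LYP-D3(BJ)/def2-SVP in gas phase. Two other levels come in as single points on those structures. What does going to each of them do to the barrier of this one saddle point? And how high is the barrier at each level?

Conventions for these notes: the level is B3LYP-D3(BJ)/def2-SVP in the gas phase, the energies are given in electronic energy and a barrier is counted from the reactant at its lowest located minimum, unless something else is named.

Start with the first single-point level: going from B3LYP-D3(BJ)/def2-SVP to B3LYP/6-31G(d)//B3LYP-D3(BJ)/def2-SVP, in electronic energy in the gas phase, moves the barrier, counted from the reactant at its lowest located minimum, by 0.6 kcal/mol: the two values count as about the same. Then the second one: going from B3LYP-D3(BJ)/def2-SVP to B3LYP-D3(BJ)/6-31G(d)//B3LYP-D3(BJ)/def2-SVP, in electronic energy in the gas phase, moves the barrier, counted from the reactant at its lowest located minimum, by 0.5 kcal/mol: the two values count as about the same.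

Now the barriers themselves, in the same order, with the geometry's own level in front. The calculation has a barrier that comes to 4.7 kcal/mol in electronic energy above the reactant at its lowest located minimum at B3LYP-D3(BJ)/def2-SVP in the gas phase. Next stands a barrier that comes to 5.3 kcal/mol in electronic energy above the reactant at its lowest located minimum at B3LYP/6-31G(d)//B3LYP-D3(BJ)/def2-SVP in the gas phase. The third entry for my notes is a barrier that comes to 4.2 kcal/mol in electronic energy above the reactant at its lowest located minimum at B3LYP-D3(BJ)/6-31G(d)//B3LYP-D3(BJ)/def2-SVP in the gas phase.

What separates the two ends of the step, the adduct on the left and the aminoborane on the right? Again the geometry's own level goes in front, and the order stays as it was. The step comes with a -25.1 kcal/mol reaction energy in electronic energy between the reactant and the product, each at its lowest located minimum at B3LYP-D3(BJ)/def2-SVP in the gas phase. Next stands a -26.1 kcal/mol reaction energy in electronic energy between the reactant and the product, each at its lowest located minimum at B3LYP/6-31G(d)//B3LYP-D3(BJ)/def2-SVP in the gas phase. The third entry is a -25.4 kcal/mol reaction energy in electronic energy between the reactant and the product, each at its lowest located minimum at B3LYP-D3(BJ)/6-31G(d)//B3LYP-D3(BJ)/def2-SVP in the gas phase.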